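Student: How high a barrier did the forecaster name for adding ethane to this ketone, and how did its picture of the transition state compare with the calculation?

Let me begin with what the forecaster could see, and what not. It had the drawn structures, the list of bonds that change, and the method and medium. It had no energy, no length and no bond order from the calculation. The reactants are the ketone `CNC[C:8](C)=[O:3]` and ethane, `C[CH3:4]`, and the product is a single molecule, the alcohol `CNC[C:8](C)([OH:3])[CH2:4]C`. Set the drawings side by side and the bookkeeping is plain. C8-C4 forms, O3-H4 forms, and C4-H4 breaks. C8-O3, drawn double in the ketone, drops to a single bond in the alcohol. The four reacting atoms C4, H4, O3 and C8 make up a ring of four atoms at the transition state.

From that alone the forecaster reasoned as follows. It reasoned that nothing on the alkane, neither a lone pair nor a pi bond, could help the hydrogen across. The forecaster thought that the carbon-hydrogen bond of a plain alkane is strong and non-polar, and that any charge building up on the moving hydrogen would find nothing to stabilise it. The forecaster argued that a four-membered ring would give poor overlap for all three partial bonds. The barrier was expected to be very high for these reasons. The forecaster judged that the methyl and aminomethyl groups on the carbonyl carbon, and the methyl group on the ethane carbon, would alter this only slightly. For a four-centre transfer of this kind it expected a central transition state. The breaking carbon-hydrogen bond should then be clearly stretched, and the new carbon-carbon bond should still be long.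

Now to what the calculation gives, geometry before energy. The saddle point shows lengths of 2.04 Å for C8-C4 and 1.31 Å for O3-H4 and 1.40 Å for C4-H4 at the transition state. To say how far each bond has changed, a convention is needed: bond orders are Wiberg bond orders in the IAO basis and charges are IAO charges, at B3LYP-D3(BJ)/def2-SVP on the data set's geometries. On the breaking bond, C4-H4 has made 72% of its change in bond order at the transition state. On the two forming bonds, C8-C4 has made 45% of its change in bond order, and O3-H4 has made 32% of its change in bond order. Comparing the breaking bond with each forming one: C4-H4 is further along than C8-C4 at the transition state, and at the transition state, O3-H4 is less advanced than C4-H4. Averaged over the ring, the three forming and breaking bonds have made 50% of their change in bond order on average at the transition state. The carbonyl bond appears as C8-O3 with a bond order of 1.10. The charges at the saddle point include a charge of -0.41 e on C4 and a charge of 0.36 e on H4.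

The question of height comes next, and it needs its own convention: energies are given in electronic energy at B3LYP-D3/TZVP in the gas phase, unless something else is named, and a barrier is counted from the separate reactants, each as the data set optimised it on its own. The energies are the RGD1 data set's own, at B3LYP-D3/TZVP; the set assigned the saddle point to this reaction with a trained classifier and reports no path followed from it at a DFT level; bond orders and charges are ours, at B3LYP-D3(BJ)/def2-SVP on the data set's geometries. For the forward direction the calculation gives a 79.6 kcal/mol barrier in electronic energy at B3LYP-D3/TZVP in the gas phase (above the separate reactants, each as the data set optimised it on its own). Between the two sides it gives a reaction energy of -6.6 kcal/mol in electronic energy at B3LYP-D3/TZVP in the gas phase (between the molecules of the two sides, each as the data set optimised it on its own). For the way back it gives a reverse barrier of 86.2 kcal/mol in electronic energy at B3LYP-D3/TZVP in the gas phase (above the product as the data set optimised it on its own).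

That leaves the verdicts, item by item. On the barrier: the blind forecast of 72.0 kcal/mol for the barrier in electronic energy at B3LYP-D3/TZVP in the gas phase (above the separate reactants, each as the data set optimised it on its own) came out 7.6 kcal/mol too low. On the place of the transition state: the blind forecast that the transition state would be central holds: the transition state is central. On the new carbon-carbon bond: the blind forecast of 2.15 Å for C8-C4 at the transition state came out 0.11 Å too long, which counts as a hit. On the breaking carbon-hydrogen bond: the forecast of 1.48 Å for C4-H4 came out 0.08 Å too long, which counts as a hit.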